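Notes to self on this four-centre step, structures as drawn. One partner is the imine `[NH:6]=[CH2:1]`: C1 is a methylene carbon, N6 carries one hydrogen, and a double bond joins them. The other partner is the ester `C[O:4][C:3](=O)CN`: C3 is the carbonyl carbon, bonded to the carbonyl oxygen, to the methoxy oxygen O4 and to a methylene group that bears an amino group. O4 carries a methyl group. The product is `C[O:4][NH:6][CH2:1][C:3](=O)CN`. In it C1 sits between N6 and C3, and O4 with its methyl group is attached to N6.

Bookkeeping: C1-C3 forms, N6-O4 forms, C3-O4 breaks. In the drawing C1-N6 drops to a single bond. The reacting atoms C1, C3, O4 and N6 make a ring of four atoms at the transition state.

What would one expect from the drawings alone? The forecaster reasoned that neither new bond pairs a natural giver of electrons with a natural taker. It reasoned that C1 and C3 are both the electrophilic ends of their double bonds, and that N6 and O4 both carry lone pairs. The forecaster judged the ester's carbon-oxygen single bond to be strong, so the barrier was expected to lie above that of an ordinary polar addition to a carbonyl group. For the sequence, the forecaster pictured C1 bonding to C3 and pyramidalising it, which should loosen C3-O4. Only then would O4 swing over to N6. The path was therefore expected to have an addition phase and then a bond-switching phase. The forecaster thought that so much reorganisation should put the transition state about midway.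

Conventions before any numbers: barriers are counted from the complex of the two partners; unless something else is named they are given in electronic energy, in the gas phase, at B3LYP-D3(BJ)/def2-SVP. Also, by bond order is meant the Wiberg bond order in the IAO basis, by charge the IAO charge.

Now along the path, from the reactant end. The thing to look at is the four-atom ring and where its three changing bonds stand: at 25% of the stretch of the path in which the bonds change the electronic energy at B3LYP-D3(BJ)/def2-SVP in the gas phase is 52.8 kcal/mol above the complex of the two partners, with C1-C3 at 2.18 Å (bond order 0.12), N6-O4 at 2.17 Å (0.05), C3-O4 at 1.61 Å (0.75).

Next question: how high is the top? The calculation gives a 77.7 kcal/mol barrier in electronic energy above the complex of the two partners at B3LYP-D3(BJ)/def2-SVP in the gas phase. Single points on the same geometries give an 85.1 kcal/mol barrier in electronic energy above the complex of the two partners at ωB97M-V/def2-TZVP//B3LYP-D3(BJ)/def2-SVP in the gas phase. On the height, the blind forecast of 55.0 kcal/mol for the barrier in electronic energy above the complex of the two partners at B3LYP-D3(BJ)/def2-SVP in the gas phase was 22.7 kcal/mol too low.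

Where on the path does the top lie? The transition state comes at 54% of the stretch of the path in which the bonds change. As for its position, the blind forecast that the transition state would be central holds: judged by how far the bond changes have come, the transition state is central.

How do the three bonds compare at that point? C3-O4 and C1-C3 are about equally far along at the transition state, and at the transition state, C1-C3 is further along than N6-O4. The sequence: the blind forecast that C1-C3 would change before C3-O4 along the path stays open: the calculation does not settle it.

Past the top, the same ring is worth another look on the product side: at 75% of the stretch of the path in which the bonds change the electronic energy at B3LYP-D3(BJ)/def2-SVP in the gas phase is 67.9 kcal/mol above the complex of the two partners, with C1-C3 at 1.63 Å (bond order 0.83), N6-O4 at 1.80 Å (0.76), C3-O4 at 2.01 Å (0.21).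

The blind forecast that the path would run in two stages does not hold: the path runs in one stage.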